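How can a methoxyfuran and a cyano-substituted benzaldehyde join across the furan ring, and how high is the barrier on each way?

Good question; let us start from the drawings. The ring partner is `CO[c:1]1o[cH:2][cH:5][cH:7]1`. Its C1 carries the methoxy group and sits next to the ring oxygen, C2 sits on the other side of that oxygen and bears a hydrogen, and C7 and C5 complete the ring between them. The other partner is `N#Cc1cccc([CH:8]=[O:4])c1`, where C8 is the aldehyde carbon, O4 is its oxygen, and the aryl ring with the cyano group is attached to C8.

Two new bonds must form, one to C8 and one to O4, and the ring carbons C1 and C2 can take them in two ways. In the pairing called meta, C2-C8 forms and C1-O4 forms, as drawn for the exo meta path: `CO[c:1]1o[cH:2][cH:5][cH:7]1.N#Cc1cccc([CH:8]=[O:4])c1>>CO[C@@:1]12O[C@@H:2]([CH:5]=[CH:7]1)[C@H:8](c1cccc(C#N)c1)[O:4]2`. The endo meta path makes the same bonds and leads to `CO[C@:1]12[CH:7]=[CH:5][C@H:2](O1)[C@@H:8](c1cccc(C#N)c1)[O:4]2`. In the pairing called ortho the roles swap: C1-C8 forms and C2-O4 forms, with `CO[C@:1]12[CH:7]=[CH:5][C@H:2]([O:4][C@@H:8]1c1cccc(C#N)c1)O2` as the product of the endo ortho path and `CO[C@@:1]12[CH:7]=[CH:5][C@@H:2]([O:4][C@@H:8]1c1cccc(C#N)c1)O2` as that of the exo ortho path. On each path C5-C7 rises to a double bond, and C1-C7, C2-C5 and C8-O4 drop to single bonds. Each pairing comes as an endo and an exo path, four names for two sets of new bonds.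

From the structures alone the forecaster reasoned that the methoxy group would enrich C2 and make it the nucleophilic end of the diene. The forecaster reasoned that the cyano group would make C8 more electrophilic and that O4 would be the nucleophilic end of the carbonyl. It reasoned that C1 would be the carbon best able to accept a third oxygen. The forecaster reasoned that the meta pairing would match C2 with C8 and put O4 on C1, and it expected that both meta paths would lie well below both ortho paths. Within each pairing the forecaster expected that contact between the aryl ring and the furan ring would keep endo slightly ahead of exo.

Energies are given in electronic energy at ωB97M-V/def2-TZVP//B3LYP-D3(BJ)/def2-SVP in the gas phase and a barrier is counted from the separated molecules, unless something else is named. On the ordering of the four barriers, the blind forecast that the barriers would rise in the order the endo meta path, the exo meta path, the endo ortho path and the exo ortho path holds as far as the calculation tells them apart: in rising order of the barrier in electronic energy above the separated molecules at ωB97M-V/def2-TZVP//B3LYP-D3(BJ)/def2-SVP in the gas phase: the endo meta path, 13.2 kcal/mol; the exo meta path, 14.7 kcal/mol; the endo ortho path, 23.1 kcal/mol, and the exo ortho path, 23.7 kcal/mol, about the same.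

Next, what do the transition states look like? At each one the reacting atoms form a ring of six atoms. The bond orders are of Wiberg's kind, in the IAO basis, at B3LYP-D3(BJ)/def2-SVP.

Take the exo meta path. Its saddle point shows 1.84 Å for C2-C8 and 2.08 Å for C1-O4 at the transition state of the exo meta path. Turning to the bond orders there, C2-C8 has covered 67% of the way to its product bond order, and C1-O4 has covered 33% of the way to its product bond order. C2-C8 is further along than C1-O4 at the transition state of the exo meta path.

Now the endo ortho path, with the other pairing of atoms. Here the optimised structure has 1.95 Å for C1-C8 and 1.92 Å for C2-O4 at the transition state of the endo ortho path. In the same structure, C1-C8 has covered 58% of the way to its product bond order, and C2-O4 has covered 48% of the way to its product bond order.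

The exo ortho path comes next, and its saddle point has 2.00 Å for C1-C8 and 1.84 Å for C2-O4 at the transition state of the exo ortho path. For the new bonds, C1-C8 has covered 56% of the way to its product bond order, and C2-O4 has covered 54% of the way to its product bond order. At the transition state of the exo ortho path, C1-C8 and C2-O4 are about equally far along.

Back in the meta pairing, the endo meta path has 1.82 Å for C2-C8 and 2.10 Å for C1-O4 at the transition state of the endo meta path. Of the new bonds, C2-C8 has covered 69% of the way to its product bond order, and C1-O4 has covered 33% of the way to its product bond order. C2-C8 is further along than C1-O4 at the transition state of the endo meta path. Across these structures, the transition state is central in all four paths.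

How do the two meta paths compare in energy? The endo meta path is favoured over the exo meta path, of the paths computed, and the barrier in electronic energy above the separated molecules at ωB97M-V/def2-TZVP//B3LYP-D3(BJ)/def2-SVP in the gas phase of the exo meta path lies 1.5 kcal/mol above that of the endo meta path. The ortho pairing can be placed on the same scale: the barrier in electronic energy above the separated molecules at ωB97M-V/def2-TZVP//B3LYP-D3(BJ)/def2-SVP in the gas phase of the endo ortho path lies 9.9 kcal/mol above that of the endo meta path, and the barrier in electronic energy above the separated molecules at ωB97M-V/def2-TZVP//B3LYP-D3(BJ)/def2-SVP in the gas phase of the exo ortho path lies 10.5 kcal/mol above that of the endo meta path. The four barriers span a range of 10.5 kcal/mol between the lowest and the highest value of the barrier in electronic energy above the separated molecules at ωB97M-V/def2-TZVP//B3LYP-D3(BJ)/def2-SVP in the gas phase in the series.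

Now look at the two sides of each reaction, the separate molecules at the start and the product at the finish. For the exo meta product the calculation has a reaction energy on the exo meta path of -4.7 kcal/mol in electronic energy between the separate, relaxed molecules of the two sides at ωB97M-V/def2-TZVP//B3LYP-D3(BJ)/def2-SVP in the gas phase. The endo ortho product comes with a reaction energy on the endo ortho path of -1.5 kcal/mol in electronic energy between the separate, relaxed molecules of the two sides at ωB97M-V/def2-TZVP//B3LYP-D3(BJ)/def2-SVP in the gas phase. The exo ortho product comes with a reaction energy on the exo ortho path of -0.5 kcal/mol in electronic energy between the separate, relaxed molecules of the two sides at ωB97M-V/def2-TZVP//B3LYP-D3(BJ)/def2-SVP in the gas phase. For the endo meta product there is a reaction energy on the endo meta path of -4.9 kcal/mol in electronic energy between the separate, relaxed molecules of the two sides at ωB97M-V/def2-TZVP//B3LYP-D3(BJ)/def2-SVP in the gas phase.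

Does the lower barrier go with the lower reaction energy here?

Among the four paths, in every pair that differs in both, the lower barrier in electronic energy above the separated molecules at ωB97M-V/def2-TZVP//B3LYP-D3(BJ)/def2-SVP in the gas phase goes with the lower reaction energy between the separate, relaxed molecules of the two sides; in one further pair the barrier differs though the reaction energy does not.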